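From `O=C1CC[N+:5](=[CH2:2])[N-:6]1.CC(=O)OC[C:4]#[C:3]C>>CC(=O)OC[C:4]1=[C:3](C)[N:6]2C(=O)CC[N:5]2[CH2:2]1`, the bonds to make are C2-C4 and N6-C3. The step drawn here, read from left to right, is a 1,3-dipolar cycloaddition of an azomethine imine to an alkyne. The breaking side of the ledger is empty as drawn: C2-N5 drops to a single bond, and C4-C3, triple on the left, is double on the right.

Now the molecules. The azomethine imine is a five-membered ring built from two adjacent nitrogens, a carbonyl carbon and two methylene groups. N5 carries the formal plus charge and a double bond to C2, an exocyclic methylene carbon with two hydrogens. N6 carries the formal minus charge and sits between N5 and the carbonyl carbon of the ring. The alkyne has different groups at its two ends: C3 bears a methyl group, and C4 bears a methylene group whose oxygen belongs to an acetate ester.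

On the product side, C2 is a ring methylene between N5 and C4, and N6 is bonded to C3, the methyl-bearing carbon. The drawn pairing therefore joins the methylene end of the azomethine imine to the ester-bearing end of the alkyne. N5 and N6 are neutral in the product, each with three bonds to heavy atoms. The product holds two five-membered rings that share the nitrogen-nitrogen bond. Both carbons of the new ring double bond, C4-C3, carry only non-hydrogen substituents.

All energies are electronic energies in the gas phase; both levels are run on one set of geometries, from B3LYP-D3(BJ)/def2-SVP; each reaction energy is taken between the separate, relaxed molecules of the two sides. This step's reaction energy reads -64.3 kcal/mol at B3LYP-D3(BJ)/def2-SVP and -53.7 kcal/mol at B3LYP-D3(BJ)/def2-TZVP, a shift of +10.6 kcal/mol. Over 448 counted steps of this class, the shift has a median of +9.2 kcal/mol, eight of ten from +8.2 kcal/mol to +10.2 kcal/mol; this step is among those counted and lies over that span. On a further step of the class, add 9.2 kcal/mol to the value at B3LYP-D3(BJ)/def2-SVP, and the result estimates that step's reaction energy at B3LYP-D3(BJ)/def2-TZVP, with a margin of 1.0 kcal/mol, that span's farthest reach from its median; such a margin covers the move from one level to the other and says nothing of the error left at the second. For this step the rule yields -64.3 kcal/mol plus 9.2 kcal/mol, that is -55.1 kcal/mol, where B3LYP-D3(BJ)/def2-TZVP gives -53.7 kcal/mol, 1.4 kcal/mol away, outside the margin; taken over unchanged, the value at B3LYP-D3(BJ)/def2-SVP would lie 10.6 kcal/mol from the one at B3LYP-D3(BJ)/def2-TZVP.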